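Of the two new bonds in this ring, does one stand ahead of the other when the system crosses its saddle point? Let us put the step on the board: `C[N-:6][N+:2]#[C:8]C(F)(F)F.FC(F)(F)[N:9]=[CH2:1]>>C[N:6]1[N:2]=[C:8](C(F)(F)F)[N:9](C(F)(F)F)[CH2:1]1`. The step drawn here, read from left to right, is a 1,3-dipolar cycloaddition of a nitrile imine to an imine. Partner A is `C[N-:6][N+:2]#[C:8]C(F)(F)F`, which bears N2, N6 and C8, and partner B is `[CH2:1]=[N:9]C(F)(F)F`, which bears C1 and N9.

We read the drawing atom by atom. In partner A, N6 carries a methyl group and is joined to N2, and N2 is joined to C8, which carries a trifluoromethyl group. In partner B, N9 carries a trifluoromethyl group and C1 is a methylene end. C8-N9 forms and N6-C1 forms, so the two partners close into a five-membered ring. The N9-C1 double bond drops to a single bond, and the C8-N2 triple bond drops to a double bond. The drawing leaves questions open: what do the new bonds look like at the saddle point, which way does charge move, and how high is the climb?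

In the calculation the saddle point has a single imaginary frequency of 218i cm-1, and the reacting atoms form a ring of five atoms there. The forming bonds span 2.24 Å for C8-N9 and 2.32 Å for N6-C1 at the transition state. Against these stand C8-N9 measuring 1.42 Å at the product end of the path and N6-C1 measuring 1.46 Å.

How much bonding do those distances carry? By bond order is meant the Wiberg bond order in the IAO basis, by charge the IAO charge, at B3LYP-D3(BJ)/def2-SVP. We find C8-N9 with a bond order of 0.22 at the transition state and N6-C1 with a bond order of 0.23. C8-N9 has made 20% of its change in bond order, and N6-C1 has made 22% of its change in bond order. Setting the two side by side, N6-C1 and C8-N9 are about equally far along at the transition state. The saddle point is early, and along the path the bonds change in one stage.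

And the bonds already present in the drawing? Here we read C8-N2 with a bond order of 2.03 at the transition state, N9-C1 with a bond order of 1.69 and N6-N2 with a bond order of 1.51.

Which way does charge move between the partners? We start from the frontier orbitals: the gap from the HOMO of partner B to the LUMO of partner A at B3LYP-D3(BJ)/def2-SVP, 6.9 eV, is larger than the gap from the HOMO of partner A to the LUMO of partner B at B3LYP-D3(BJ)/def2-SVP, 5.3 eV. At the saddle point itself, partner A has given up 0.07 e of charge at the transition state, and partner B has taken up 0.07 e of charge at the transition state.

Now we ask how high the climb is and where the step ends. Barriers are counted from the separated molecules; unless something else is named they are given in electronic energy, in the gas phase, at ωB97M-V/def2-TZVP//B3LYP-D3(BJ)/def2-SVP. The calculation gives a barrier of 3.7 kcal/mol in electronic energy above the separated molecules at ωB97M-V/def2-TZVP//B3LYP-D3(BJ)/def2-SVP in the gas phase. The step ends with a reaction energy in electronic energy between the separate, relaxed molecules of the two sides at ωB97M-V/def2-TZVP//B3LYP-D3(BJ)/def2-SVP in the gas phase that comes to -65.0 kcal/mol.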